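`CC[B:8](CC)[CH2:3]/[CH:6]=[CH:4]/COC>>CC[B:8](CC)[C@@H:4](COC)[CH:6]=[CH2:3]`

`CC[B:8](CC)[CH2:3]/[CH:6]=[CH:4]/OC(F)(F)F>>CC[B:8](CC)[C@@H:4](OC(F)(F)F)[CH:6]=[CH2:3]`

Taken from left to right as drawn, each of the two reactions is a 1,3-borotropic shift of an allylboron compound.

The single change between the two structures is the group on C4: a methoxymethyl group in the methoxymethyl member and a trifluoromethoxy group in the trifluoromethoxy member. Each left-hand side holds one molecule, in which the boron atom B8 is bonded to the methylene carbon C3, C3 is singly bonded to C6, and C6 is doubly bonded to C4. Each right-hand side holds one molecule as well, an isomer of the left-hand one, in which B8 is bonded to C4 and C3 is the methylene end of a terminal vinyl group. In both reactions, B8-C4 forms and B8-C3 breaks. C3-C6 rises to a double bond, and C6-C4 drops to a single bond. The changed group stands on C4, an atom whose bonds change, on both sides. On the left-hand side it is a substituent of the alkene carbon C4; on the right-hand side it shares C4 with B8. In the methoxymethyl member, a methylene carbon of the group is bonded to C4; in the trifluoromethoxy member, the oxygen atom of the group is.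

Reactants and products keep the structures optimised at B3LYP-D3(BJ)/def2-SVP, where their harmonic frequencies are computed as well; a difference of 1.0 kcal/mol or less is too close to call; above that, the lower reaction energy is the more negative or less positive one; a reaction energy is, for both members, the difference between the reactant and the product, each at its lowest located minimum, left-hand side subtracted from right-hand side; the four reaction energies are computed at B3LYP-D3(BJ)/def2-SVP for the gas phase; in the free energies the temperature is 298.15 K and each molecule is an ideal gas at 1 atm.

In electronic energy the reaction energy of the methoxymethyl member is 0.5 kcal/mol and that of the trifluoromethoxy member 0.5 kcal/mol; the two are the same to the tenth: too close to call.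

Taken in free energy, the reaction energy is 1.9 kcal/mol in the methoxymethyl member's case and 0.4 kcal/mol in the trifluoromethoxy member's; the two differ by 1.5 kcal/mol, with the trifluoromethoxy member the lower.

On paper, the trifluoromethoxy member's reaction forwards and the methoxymethyl member's backwards add up to an exchange, whose energy is the trifluoromethoxy member's reaction energy less the methoxymethyl member's.

From electronic energy to free energy, +1.4 kcal/mol is the shift of the methoxymethyl member's reaction energy and -0.1 kcal/mol that of the trifluoromethoxy member's; the difference reads 0.0 kcal/mol in electronic energy and -1.5 kcal/mol in free energy and so changes by 1.5 kcal/mol.

In this class, where 88 pairs of 89 reactions are counted, the median sizes are 0.7 kcal/mol for the shift of a reaction energy and 1.5 kcal/mol for the change of a difference; in eight pairs out of ten the change stays at 2.0 kcal/mol or less; of 69 pairs with a lower member in electronic energy, that member is still the lower in free energy in 63, the other one in none, and the call is too close in 6; the pairs counted for the class include this pair.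

For one more pair from the class, take the difference in free energy to be its value in electronic energy: within 2.0 kcal/mol of that value eight times out of ten; the ranking is kept in 63 of 69 ranked pairs; here the difference is no steadier than a single reaction energy, whose median shift is 0.7 kcal/mol against 1.5 kcal/mol; the counts compare one setting with the other and give no verdict on the harmonic treatment.

This pair: a change of 1.5 kcal/mol in the difference, within the 2.0 kcal/mol that covers eight pairs in ten; in electronic energy no lower member can be named, while in free energy the trifluoromethoxy member lies lower.

How often such an estimate holds was counted on some computed cases of the class; for further cases it may hold less often.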